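The groups on the reacting atoms can be read straight off the drawing: `C[S@+:3]([CH2-:4])[CH2:6]/[CH:2]=[CH:1]/C>>C[S:3][CH2:4][C@H:1](C)[CH:2]=[CH2:6]`. The step drawn here, read from left to right, is a [2,3]-sigmatropic rearrangement of an allylic sulfonium or ammonium ylide.

The reactant has no net charge but carries two formal charges on neighbouring atoms: S3 bears the positive one, and the methylene carbon C4 bonded to it bears the negative one. Besides C4, S3 holds a methyl group, which stands outside the bond changes, and the methylene carbon C6. The sulfur is drawn with a defined configuration. C6 is joined to C2, and C2 is double-bonded to C1. C2 and C1 each carry one hydrogen, and C1 also carries a methyl group. The double bond is drawn trans, with C6 and the methyl group on C1 on opposite sides. The chain from the sulfur therefore runs S3, C6, C2, C1, and C4 sits on the same sulfur.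

One bond forms and one breaks. The new carbon-carbon bond is C1-C4, between the negatively charged methylene carbon and the methyl-bearing alkene carbon. C6-S3 breaks. C2-C6 rises to a double bond, and C1-C2 drops to a single bond. C4-S3 is drawn as a single bond on both sides. At the saddle point the reacting atoms C1, C2, C6, S3 and C4 form a ring of five atoms.

The product, `[CH2:6]=[CH:2][C@@H:1](C)[CH2:4][S:3]C`, has no formal charges. New in it are a neutral sulfur bearing the methyl group and C4, a double bond at the end of the chain, and a stereocentre at C1, which now bears a hydrogen, its methyl group, C2 and C4.

Both barriers count from the reactant at its lowest located minimum, at B3LYP-D3(BJ)/def2-SVP in the gas phase, with geometries and harmonic frequencies of that level; in this class one molecule passes through the saddle point. Added here is the change in zero-point energy, the energy that a molecule's vibrations keep even at absolute zero. In electronic energy 1.2 kcal/mol, with zero-point energy 0.6 kcal/mol: this reaction's correction comes to -0.6 kcal/mol. 31 reactions counted for the class: a median correction of -0.8 kcal/mol, four in five between -1.2 kcal/mol and -0.5 kcal/mol. Taking 0.8 kcal/mol off the electronic barrier of each of these reactions gave the one with zero-point energy to within 0.4 kcal/mol in at least four cases in five: the margin to keep. For this reaction the median correction gives 0.4 kcal/mol, the computed barrier 0.6 kcal/mol: a gap of 0.2 kcal/mol, inside the margin.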